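`COC(=O)[C@@H:1](C)[C:4](=O)[CH:3]=[N+:8]=[N-:9]`

C4 is a ketone carbon with two neighbours: C3, the diazo carbon, which carries one hydrogen and the N8-N9 unit, and C1, a stereocentre bearing a methyl group, a hydrogen and the ester group. The drawing is that of a Wolff rearrangement: in `COC(=O)[C@@H:1](C)[C:4](=O)[CH:3]=[N+:8]=[N-:9]>>COC(=O)[C@@H:1](C)[CH:3]=[C:4]=O.[N:8]#[N:9]` C1 moves over from C4 to C3. C1-C4 breaks, C1-C3 forms, C3-N8 breaks, and dinitrogen leaves behind the ketene `COC(=O)[C@@H](C)C=C=O`.

From the structures one would expect the ester group on C1 to pull electron density out of the migrating bond and so raise the barrier above that of a plain alkyl group. The forecaster judged the loss of nitrogen from C3 to be the main part of the cost. It expected a barrier within thermal reach. The forecaster reasoned that the formation of dinitrogen would carry the step clearly downhill.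

Now to the calculation. Unless something else is named, an energy here is an electronic energy at ωB97M-V/def2-TZVP on geometries from B3LYP-D3(BJ)/def2-SVP in the gas phase, and a barrier is counted from the reactant at its lowest located minimum. The climb from the diazo ketone to the saddle point comes out as a 36.9 kcal/mol barrier in electronic energy above the reactant at its lowest located minimum at ωB97M-V/def2-TZVP//B3LYP-D3(BJ)/def2-SVP in the gas phase. On the height of that climb, the blind forecast of 31.0 kcal/mol for the barrier in electronic energy above the reactant at its lowest located minimum at ωB97M-V/def2-TZVP//B3LYP-D3(BJ)/def2-SVP in the gas phase lies 5.9 kcal/mol under the calculated value. For the step as a whole, the calculation lands on a -32.6 kcal/mol reaction energy in electronic energy between the separate, relaxed molecules of the two sides at ωB97M-V/def2-TZVP//B3LYP-D3(BJ)/def2-SVP in the gas phase. The blind forecast of -22.0 kcal/mol for the reaction energy in electronic energy between the separate, relaxed molecules of the two sides at ωB97M-V/def2-TZVP//B3LYP-D3(BJ)/def2-SVP in the gas phase lies 10.6 kcal/mol over the calculated value.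

A synthetic chemist quoting a barrier also wants to know how much of it belongs to the method. The same saddle point carries several numbers. With the saddle point and the minima on both sides kept as optimised at B3LYP-D3(BJ)/def2-SVP, the barrier in electronic energy above the reactant at its lowest located minimum in the gas phase comes to 47.5 kcal/mol at B3LYP-D3(BJ)/def2-SVP, 52.6 kcal/mol at PBE0-D3(BJ)/def2-SVP, 45.9 kcal/mol at PBE0-D3(BJ)/def2-TZVP and 36.9 kcal/mol at ωB97M-V/def2-TZVP. Each of these can also be read as a shift from the number that belongs to the geometry. In electronic energy in the gas phase, the change from B3LYP-D3(BJ)/def2-SVP to PBE0-D3(BJ)/def2-SVP//B3LYP-D3(BJ)/def2-SVP raises the barrier, counted from the reactant at its lowest located minimum, by 5.2 kcal/mol. On the same footing, in electronic energy in the gas phase, the change from B3LYP-D3(BJ)/def2-SVP to PBE0-D3(BJ)/def2-TZVP//B3LYP-D3(BJ)/def2-SVP lowers the barrier, counted from the reactant at its lowest located minimum, by 1.5 kcal/mol.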